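Every bond stays in place on both sides of this step, and start and end share one drawing: `c1c2[n:11][c:7]([n:2](c2ccc1-c1cnc(N)nc1)[C:13]([CH3:4])(C)[CH3:10])-[c:1]1[c:6]([cH:3]cc([cH:5]1)Cl)-[n:9]1nc(c[cH:8]1)C`. The origin of the geometries and energies is OrbMol v2, a neural network potential. You asked how the two halves of this molecule get past each other, and the place to look is the single bond C1-C7. It joins a benzene ring, which also carries a chlorine atom, to the five-membered ring of a benzimidazole, whose benzene side holds a pyrimidine ring bearing an amino group. Around C1-C7, C6 bears an aryl ring, C5 bears a hydrogen, N2 bears a branched alkyl carbon and N11 is bare. The aryl ring on C6 is a methyl-bearing pyrazole, joined through N9, and C13 holds three methyl groups, with C4 in one and H10 on another. Which way does the step go, and which atoms pass which? How far does the twist run? Which neighbouring groups move along? What does the whole turn cost?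

What happens here is a biaryl-type turn through the plane. Going through the plane brings C6 past N11 and C5 past N2. A second flat form, C6 beside N2, was left out. Now take the shape at the three points. At the saddle point the twist of one ring against the other comes to 2°; it is about 75° before the turn and about 80° after the turn. The torsion angle C6-C1-C7-N2 is -178° at the transition state. C1-C7 runs from 1.48 Å before the turn to 1.50 Å in the transition state and to 1.48 Å after the turn. Next come the two meeting places. At the transition state, where C6 meets N11, N9···N11 is down to 2.59 Å. Where C5 passes N2, H5···H10 closes to 1.97 Å in the transition structure. The potential imitates ωB97M-V with def2-TZVPD. Now look away from C1-C7, at the two substituents. The group joined through N9-C6 turns as well, and a turn about N2-C13 comes with the motion. At the saddle point the torsion angle C7-N2-C13-C4 comes to 63°.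

Last come the energies. Gas-phase electronic energy is meant, counted from the starting minimum, except where stated. The turn has a barrier of 23.0 kcal/mol in electronic energy. A single starting conformer stands behind the barrier. The same step carries a free energy barrier of 24.0 kcal/mol at 298 K (low modes after Grimme). The final form faces a return barrier of 20.5 kcal/mol in electronic energy. Counted from the start, the final form is 2.5 kcal/mol higher in electronic energy. In free energy at 298 K the end lies at 1.4 kcal/mol against the start.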